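As drawn, the dipole `C[C:5]#[N+:7][O-:1]` carries a methyl group on C5, which is triply bonded to the positively charged N7, and N7 bears the negatively charged O1. Its partner `CS[CH:8]=[CH2:9]` has a methylthio group on C8, while C9 is an unsubstituted methylene end. In the product `CS[C@@H:8]1[O:1][N:7]=[C:5](C)[CH2:9]1` the bonds C5-C9 and O1-C8 are new bonds, so a ring closes in which the sulfur substituent stands on the carbon next to oxygen. At the transition state the reacting atoms form a ring of five atoms.

The forecaster reasoned that the lone pairs on sulfur should push electron density toward the unsubstituted alkene carbon. It reasoned that this donation would shrink the frontier-orbital gap to the dipole, and that the barrier should therefore sit toward the lower end of what cycloadditions of this type usually show. For the reaction energy the forecaster argued that trading two pi bonds for two sigma bonds should be very favourable, and it thought that the thioether would add little either way.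

To fix the convention, what follows is electronic energy at ωB97M-V/def2-TZVP on geometries from B3LYP-D3(BJ)/def2-SVP in the gas phase wherever nothing else is named, with each barrier counted from the separated molecules. For the saddle point the calculation gives a barrier in electronic energy above the separated molecules at ωB97M-V/def2-TZVP//B3LYP-D3(BJ)/def2-SVP in the gas phase that comes to 11.7 kcal/mol. On the height of that climb, the blind forecast of 13.0 kcal/mol for the barrier in electronic energy above the separated molecules at ωB97M-V/def2-TZVP//B3LYP-D3(BJ)/def2-SVP in the gas phase came out 1.3 kcal/mol too high, which counts as a hit. The energy of the whole step appears as a reaction energy in electronic energy between the separate, relaxed molecules of the two sides at ωB97M-V/def2-TZVP//B3LYP-D3(BJ)/def2-SVP in the gas phase that comes to -50.6 kcal/mol. The blind forecast of -46.0 kcal/mol for the reaction energy in electronic energy between the separate, relaxed molecules of the two sides at ωB97M-V/def2-TZVP//B3LYP-D3(BJ)/def2-SVP in the gas phase came out 4.6 kcal/mol too high.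

The same saddle point can be quoted in other kinds of energy. With the vibrational ground level included, going from electronic energy to electronic energy with zero-point energy at B3LYP-D3(BJ)/def2-SVP in the gas phase raises the barrier, counted from the separated molecules, by 1.1 kcal/mol. The enthalpy of activation is the heat content of the transition state minus that of the starting point, thermal terms included. Here going from electronic energy to enthalpy at B3LYP-D3(BJ)/def2-SVP in the gas phase moves the barrier, counted from the separated molecules, by 0.4 kcal/mol, which counts as about the same. The free energy is a different matter: going from electronic energy to free energy (harmonic, 1 atm) at B3LYP-D3(BJ)/def2-SVP in the gas phase raises the barrier, counted from the separated molecules, by 12.7 kcal/mol. Treating the low modes after Grimme leaves a barrier in free energy (low modes after Grimme, 1 atm) above the separated molecules at ωB97M-V/def2-TZVP//B3LYP-D3(BJ)/def2-SVP in the gas phase that comes to 24.6 kcal/mol. Changing the standard state of the harmonic value yields a barrier in free energy (harmonic, 1 M) above the separated molecules at ωB97M-V/def2-TZVP//B3LYP-D3(BJ)/def2-SVP in the gas phase that comes to 22.5 kcal/mol.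

There remains the starting point of the count. The two partners form a complex ahead of the saddle point, and from there the optimised structures show a barrier in electronic energy above the complex of the two partners at ωB97M-V/def2-TZVP//B3LYP-D3(BJ)/def2-SVP in the gas phase that comes to 17.8 kcal/mol. In free energy the corresponding figure is a barrier in free energy (harmonic, 1 M) above the complex of the two partners at ωB97M-V/def2-TZVP//B3LYP-D3(BJ)/def2-SVP in the gas phase that comes to 20.5 kcal/mol. At the level of the geometries, counted from the complex of the two partners the barrier in electronic energy at B3LYP-D3(BJ)/def2-SVP in the gas phase is 8.5 kcal/mol higher than counted from the separated molecules. One caution: in a basis of this size each partner borrows the other's basis functions once the two are close, which lowers the complex and the transition state by a few kcal/mol against the separated molecules (basis-set superposition).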